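`C[B:3](C)[CH2:9][C:7](C)=[O:8]>>C[B:3](C)[O:8][C:7](C)=[CH2:9]`

`C[B:3](C)[CH2:9][C:7](c1cc(F)cc(F)c1)=[O:8]>>C[B:3](C)[O:8][C:7](c1cc(F)cc(F)c1)=[CH2:9]`

Read from left to right, both reactions drawn here are of one class: each is a 1,3-shift of boron from carbon to oxygen in an alpha-boryl ketone.

The single change between the two structures is the group on C7: the methyl member carries a methyl group at that carbon, and the 3,5-difluorophenyl member carries a phenyl ring with a fluorine atom at each of its two meta positions. All else in the drawings is the same. Each reactant is a ketone in which C7 is double-bonded to O8 and single-bonded to the methylene carbon C9, and C9 bears the boron atom B3, which holds two methyl groups. In both reactions, B3-O8 forms and B3-C9 breaks. C7-O8 drops to a single bond, and C9-C7 rises to a double bond. The varied group is therefore attached to an atom that neither gains nor loses a bond as drawn; C7 stands next to O8 and C9, the two atoms between which B3 passes. The group's own bond to C7 stays intact in both members. Each product is a boron enolate, with C9 as a terminal methylene on C7, O8 bridging C7 and B3, and the two methyl groups still on B3.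

The level and the medium stay the same throughout: B3LYP-D3(BJ)/def2-SVP, in the gas phase; both members' barriers are counted from the reactant at its lowest located minimum; at 1.0 kcal/mol or less a gap counts as too close to call; both kinds of energy rest on the geometries computed at B3LYP-D3(BJ)/def2-SVP, and the harmonic frequencies are computed there too; 298.15 K and 1 atm, ideal gas, are the conditions of the free energies.

The methyl member comes to a barrier of 9.7 kcal/mol in electronic energy, the 3,5-difluorophenyl member to one of 10.1 kcal/mol; at 0.4 kcal/mol apart the two are too close to call.

The barriers in free energy are 11.1 kcal/mol for the methyl member and 12.2 kcal/mol for the 3,5-difluorophenyl member; the methyl member's is the lower by 1.1 kcal/mol.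

From electronic energy to free energy the methyl member's barrier moves by +1.4 kcal/mol and the 3,5-difluorophenyl member's by +2.1 kcal/mol: the gap (the 3,5-difluorophenyl member's barrier less the methyl member's) goes from +0.4 kcal/mol to +1.1 kcal/mol and so moves by 0.7 kcal/mol.

For the 30 pairs counted in this class, which 35 reactions make up, the same change of the kind of energy moves a barrier by 1.4 kcal/mol in the median and a pair's gap by 1.0 kcal/mol, sizes without sign; eight of ten gaps move by 2.0 kcal/mol or less; 23 of the pairs have a gap that is called in electronic energy: in free energy the order is kept in 19 of these, turned round in none and too close to call in 4; this pair is among those counted.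

With a further pair of the class in view, carry the gap over from electronic energy to free energy unchanged and allow 2.0 kcal/mol, which covers eight cases of ten; the barriers themselves move somewhat further: 1.4 kcal/mol in the median against 1.0 kcal/mol, less than twice as far; these numbers are on the change of the kind of energy alone, not on how true the harmonic treatment is.

With 0.7 kcal/mol, the move of this pair's gap lies within the allowance of 2.0 kcal/mol; and an order that cannot be called in electronic energy is called in free energy: the lower barrier is the methyl member's.

How often such an estimate holds was counted on some computed cases of the class; for further cases it may hold less often.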